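A: Start with the reactant, `O=[S@@:5]1[O:3][CH2:6][CH:1]=[CH:4][C@H:8]1c1ncco1`. Its ring holds six atoms: S5, O3, C6, C1, C4 and C8.

B: What sits on those atoms?

A: S5 carries a second oxygen outside the ring, and it is bonded to O3 and to C8. C8 carries one hydrogen and an oxazole ring, joined through the carbon between that ring's nitrogen and oxygen. C6 is a methylene group bonded to O3, and C1 and C4 are the two carbons of the ring's double bond, each with one hydrogen.

B: And the whole step as drawn?

A: The step is `O=[S@@:5]1[O:3][CH2:6][CH:1]=[CH:4][C@H:8]1c1ncco1>>O=[S:5]=[O:3].c1coc(/[CH:8]=[CH:4]\[CH:1]=[CH2:6])n1`. As drawn, from left to right, this step is a retro-hetero-Diels-Alder loss of sulfur dioxide from a sultine to a diene.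

B: Which bonds does the drawing break?

A: C8-S5 breaks and C6-O3 breaks. Those two bonds tie the sulfur dioxide unit to the four carbons C8, C4, C1 and C6.

B: And the remaining bonds among these atoms?

A: C8-C4 rises to a double bond, and so does C1-C6. C4-C1 drops to a single bond. O3-S5 rises to a double bond, which leaves S5 with two doubly bonded oxygens.

B: Set the terms for the numbers, then take me along the path.

A: Unless something else is named, an energy here is an electronic energy at B3LYP-D3(BJ)/def2-SVP in the gas phase, and a barrier is counted from the minimum at the reactant end of the path. Charges are IAO charges and bond orders are Wiberg bond orders in the IAO basis. Look at C8-S5 and C6-O3. 24% into the stretch of the path in which the bonds change, the electronic energy at B3LYP-D3(BJ)/def2-SVP in the gas phase stands at 6.3 kcal/mol above the minimum at the reactant end of the path; C8-S5 is 2.18 Å long (bond order 0.58), C6-O3 is 1.48 Å long (0.88).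

B: Where does the transition state lie?

A: The transition state comes at 55% of the stretch of the path in which the bonds change. Judged by how far the bond changes have come at the transition state, 57% on average (under 40% early, over 60% late), the transition state is central; the per cent of the stretch says where it lies on the way, which is another measure. At the transition state S5, O3, C6, C1, C4 and C8 form a ring of six atoms, endo in shape.

B: How high does it stand?

A: The calculation finds a barrier of 17.4 kcal/mol at B3LYP-D3(BJ)/def2-SVP in the gas phase, in electronic energy, above the minimum at the reactant end of the path. Beside it stands a barrier of 25.4 kcal/mol at ωB97M-V/def2-TZVP//B3LYP-D3(BJ)/def2-SVP in the gas phase, in electronic energy, above the minimum at the reactant end of the path. The path has a single stage.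

B: And C8-S5 and C6-O3 beyond the transition state?

A: 97% into the stretch of the path in which the bonds change, the electronic energy at B3LYP-D3(BJ)/def2-SVP in the gas phase stands at 7.9 kcal/mol above the minimum at the reactant end of the path; C8-S5 is 2.78 Å long (bond order 0.07), C6-O3 is 2.57 Å long (0.06). The path goes on beyond the point at 97% of that stretch: the energy there is still 4.1 kcal/mol above the minimum at the product end of the path. The step carries a 3.8 kcal/mol reaction energy at B3LYP-D3(BJ)/def2-SVP in the gas phase, in electronic energy, between the minima at the two ends of the path.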